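The question is which bonds change between the named atoms in the step `C1[C@@H]2C[C@@H:4]2[CH2:6][O:7]1>>C(C1C[CH2:4]1)[O+:7]=[CH-:6]`, and how high its barrier is.

In the reactant, C6 is a methylene carbon bonded to O7 and C4, and it carries H6 and a second hydrogen. O7 is an ether oxygen whose other neighbour is an unlabelled methylene carbon. C4 is a ring-fusion carbon with one hydrogen, bonded to C6, to the unlabelled methylene carbon of a three-membered carbon ring, and to the unlabelled second ring-fusion carbon. That second ring-fusion carbon also carries the methylene carbon attached to O7. The reactant is therefore bicyclic: a five-membered ring of C4, C6, O7 and two unlabelled carbons shares one carbon-carbon bond with the three-membered ring. The reacting atoms bear only hydrogens and these ring atoms, and the reactant has no formal charges. The steps of its class are taken from two public data sets and computed anew: those in which the same pattern of bonds between the same elements forms, breaks and changes in order.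

In this step, C6-C4 breaks, which opens the five-membered ring and leaves the three-membered ring in place. C6-H6 breaks and C4-H6 forms, so H6 passes from C6 to C4. O7-C6 rises to a double bond. At the saddle point, C4, C6 and H6 form a ring of three atoms, and O7-C6 lies outside that ring.

The product is an open-chain isomer with the three-membered ring as its one ring. C4 is now a methylene carbon of that ring, bearing the former H6 and its original hydrogen. O7 bears a formal positive charge, and C6 keeps one hydrogen and bears a formal negative charge.

Both barriers are electronic energies in the gas phase, counted from the minimum at the reactant end of the path, on geometries from B3LYP-D3(BJ)/def2-SVP. At M06-2X/def2-TZVP this step's barrier is 86.8 kcal/mol, at ωB97M-V/def2-TZVP 86.2 kcal/mol: a move by -0.6 kcal/mol. That move has a median of -0.8 kcal/mol in its class (223 steps computed alike) and runs from -2.2 kcal/mol to -0.2 kcal/mol in eight of ten: this step lies inside that span. The barrier at M06-2X/def2-TZVP with the class's median added came within 1.4 kcal/mol of the barrier at ωB97M-V/def2-TZVP in eight of ten or more of these steps: allow for as much on a next step of the class. This step's own sum, 86.0 kcal/mol, misses its barrier at ωB97M-V/def2-TZVP by 0.2 kcal/mol: within the allowance; taken as it is, the barrier at M06-2X/def2-TZVP misses that at ωB97M-V/def2-TZVP by 0.6 kcal/mol; this step is itself among the 223 steps counted.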